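How high is the barrier of this step, `C[CH:9][c:1]1c(F)cc(C[C@H]2CCCC2=O)cc1F.[CH:4](=[CH2:3])C#N>>c1c(cc(F)[c:1](c1F)[C@@H:9](C)[CH2:3][CH:4]C#N)C[C@H]1CCCC1=O`, and how long is the new bond at the saddle point?

On seeing these structures, the forecaster thought of a carbon radical at C9 that would attack the unsubstituted terminal carbon C3. It assumed that the spin would move to C4 and that the cyano group would stabilise it there.

The drawing shows an addition of a carbon radical to an alkene that bears an acceptor group.

Let us take the barrier first, as the forecaster did. It pictured the radical as strongly delocalised into the aromatic ring. It reasoned that addition would give up much of this delocalisation, and it expected a real barrier, larger than for a simple alkyl radical. The methyl group on C9 should make the radical somewhat richer in electrons, which should suit the electron-poor alkene and give some polar assistance. The two ortho fluorine atoms should work a little against this by withdrawing electron density. The forecaster judged that the remote cyclopentanone substituent would play almost no direct role. It reasoned too that the attraction between the two partners would add to the barrier.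

For the length of the new bond, the forecaster expected a fairly early transition state in an exothermic addition. It reasoned, mistakenly, that the stabilised product radical would make that transition state less early than for a reactive alkyl radical; a stabilised product favours an earlier transition state, and it is the stabilised starting radical that favours a later one.

Now we can turn to the calculation. Gas-phase electronic energy is meant, counted from the partners' complex. OrbMol v2 (a neural network potential) produced geometries and energies.

Across the whole step, the computation shows a -17.8 kcal/mol reaction energy, between the two end minima. The addition faces a 7.2 kcal/mol barrier. The blind guess of 11.5 kcal/mol for the barrier came out 4.3 kcal/mol too high. A single conformer and arrangement of the partners was followed, and a lower one may exist.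

Next, look at the bonds, one picture beside another. In the reactants, C3-C4 is the double bond of the alkene, and C9-C1 joins the radical centre to the ring. In the product, C9-C3 is a new bond and C3-C4 turns into a single bond.

The alkene bond shows C3-C4 measuring 1.33 Å at the path's reactant end, C3-C4 at 1.36 Å at the saddle point and C3-C4 at 1.49 Å at the end of the path. The bond to the ring shows C9-C1 at 1.41 Å in the path's first minimum, C9-C1 at 1.44 Å in the transition state and C9-C1 at 1.51 Å in the path's last minimum. The new bond, the one you asked about, shows C9-C3 of length 1.55 Å at the end of the path and C9-C3 at 2.20 Å at the transition state. The guess of 2.28 Å for C9-C3 turned out 0.08 Å too long. The potential was built to copy ωB97M-V/def2-TZVPD.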